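Notes to self: one saddle point, several numbers called "the barrier". Start with the drawing: `C/[CH:9]=[N+:2](/C)[O-:3].CC(C)/[CH:1]=[CH:7]\C>>CC(C)[C@H:1]1[C@H:9](C)[N:2](C)[O:3][C@H:7]1C`. On the left-hand molecule, C9 carries a methyl group and one hydrogen and is double-bonded to N2. N2 carries a second methyl group and the formal positive charge, and O3 on N2 carries the formal negative charge. On the other partner, C1 carries the isopropyl group and C7 carries a methyl group, with one hydrogen on each. C9-C1 forms and O3-C7 forms, so a five-membered ring closes through C1, C9, N2, O3 and C7. C9-N2 drops to a single bond, and C1-C7 drops to a single bond as well. The transition state in these notes is the endo one, with methyl as the reference group. As drawn, from left to right, this step is a 1,3-dipolar cycloaddition of a nitrone to an alkene.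

How high is the barrier of this step? Which kind of energy does that height belong to, and from which starting point is it counted?

What follows is electronic energy at ωB97M-V/def2-TZVP on geometries from B3LYP-D3(BJ)/def2-SVP in the gas phase, with each barrier counted from the separated molecules, wherever nothing else is named. For this saddle point, the calculation has a barrier of 18.2 kcal/mol above the separated molecules, in electronic energy at ωB97M-V/def2-TZVP//B3LYP-D3(BJ)/def2-SVP in the gas phase. That bare number is where the walk through the kinds of energy begins. The first stop brings a barrier of 20.1 kcal/mol above the separated molecules, in electronic energy with zero-point energy at ωB97M-V/def2-TZVP//B3LYP-D3(BJ)/def2-SVP in the gas phase. The enthalpy of activation is the enthalpy of the transition state minus that of the starting point, at constant pressure and with the thermal terms included. On that scale, the saddle point stands at a barrier of 19.2 kcal/mol above the separated molecules, in enthalpy at ωB97M-V/def2-TZVP//B3LYP-D3(BJ)/def2-SVP in the gas phase. The next stop carries a barrier of 34.1 kcal/mol above the separated molecules, in free energy (harmonic, 1 atm) at ωB97M-V/def2-TZVP//B3LYP-D3(BJ)/def2-SVP in the gas phase. Then the low modes get their own treatment, and the saddle point stands at a barrier of 34.2 kcal/mol above the separated molecules, in free energy (low modes after Grimme, 1 atm) at ωB97M-V/def2-TZVP//B3LYP-D3(BJ)/def2-SVP in the gas phase. The standard state is the remaining choice, and the harmonic route arrives at a barrier of 32.2 kcal/mol above the separated molecules, in free energy (harmonic, 1 M) at ωB97M-V/def2-TZVP//B3LYP-D3(BJ)/def2-SVP in the gas phase. The other route arrives at a barrier of 32.3 kcal/mol above the separated molecules, in free energy (low modes after Grimme, 1 M) at ωB97M-V/def2-TZVP//B3LYP-D3(BJ)/def2-SVP in the gas phase.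

All of these started from the separated molecules. What about a count that starts at the complex, the minimum at the reactant end of the path? From there, the calculation has a barrier of 23.3 kcal/mol above the complex of the two partners, in electronic energy at ωB97M-V/def2-TZVP//B3LYP-D3(BJ)/def2-SVP in the gas phase. The same saddle point carries a barrier of 28.0 kcal/mol above the complex of the two partners, in free energy (harmonic, 1 atm) at ωB97M-V/def2-TZVP//B3LYP-D3(BJ)/def2-SVP in the gas phase. With the low modes treated separately, it carries a barrier of 26.4 kcal/mol above the complex of the two partners, in free energy (low modes after Grimme, 1 atm) at ωB97M-V/def2-TZVP//B3LYP-D3(BJ)/def2-SVP in the gas phase.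

How far apart do the two zeros lie? Counted from the complex of the two partners the barrier in electronic energy at B3LYP-D3(BJ)/def2-SVP in the gas phase is 7.0 kcal/mol higher than counted from the separated molecules. One caution: in a basis of this size each partner borrows the other's basis functions once the two are close, which lowers the complex and the transition state by a few kcal/mol against the separated molecules (basis-set superposition).

Where does the step lead? It leads to the ring compound `CC(C)[C@@H]1[C@H](C)ON(C)[C@H]1C`. The step has a reaction energy that comes to -25.0 kcal/mol between the minima at the two ends of the path, in electronic energy at ωB97M-V/def2-TZVP//B3LYP-D3(BJ)/def2-SVP in the gas phase. The same step has a reaction energy that comes to -19.4 kcal/mol between the minima at the two ends of the path, in electronic energy at B3LYP-D3(BJ)/def2-SVP in the gas phase.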